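Which groups sit on or next to the reacting atoms? The reaction as drawn is `CC[C:2](C)=[N+:7]=[N-:8].CC(=O)[C:4]#[CH:1]>>CC[C@@:2]1(C)[N:7]=[N:8][CH:1]=[C:4]1C(C)=O`. C2 bears a methyl group and an ethyl group, and the ethyl group reaches C2 through its methylene carbon. C2 is also double-bonded to N7. N7 carries a formal positive charge and is double-bonded to N8, the terminal nitrogen, which carries a formal negative charge. In the other molecule, C4 bears an acetyl group, attached through its carbonyl carbon, which in turn carries a methyl group and the carbonyl oxygen. C1, at the other end of the triple bond, bears one hydrogen.

What kind of step is this? The step drawn here, read from left to right, is a 1,3-dipolar cycloaddition of a diazo compound to an alkyne.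

Which new bonds link the two molecules? Two bonds form. C2-C4 joins the diazo carbon to the alkyne carbon that bears the acetyl group. N8-C1 joins the terminal nitrogen to the alkyne carbon that bears the hydrogen.

What becomes of the bonds already present? C2-N7 drops to a single bond, and C4-C1 drops to a double bond. C2 stays bonded to N7, and C4 stays bonded to C1. N7-N8 is drawn as a double bond on both sides of the reaction. The formal charges on N7 and N8 are absent from the product as drawn.

What does the product look like? The structure `CC[C@@:2]1(C)[N:7]=[N:8][CH:1]=[C:4]1C(C)=O` holds a ring of five atoms, running from C2 through N7, N8, C1 and C4 and back to C2. One double bond joins N7 and N8, and another joins C1 and C4. C2 is now bonded to four different neighbours: the methyl group, the ethyl group, N7 and C4. It is drawn with one definite configuration. C1 keeps its hydrogen, and C4 keeps its acetyl group, which now stands on a ring carbon next to C2.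

Which atoms make up the ring at the saddle point? The reacting atoms C2, C4, C1, N8 and N7 form a ring of five atoms there.

Counted from the complex of the two partners, the energies are electronic, at B3LYP-D3(BJ)/def2-SVP in the gas phase; how far a bond has come is measured by the share made of its change in Wiberg bond order from end to end of the path. This step's barrier is 10.4 kcal/mol and its reaction energy -53.5 kcal/mol. At the saddle point C2-C4 measures 2.36 Å (bond order 0.23) and N8-C1 measures 2.19 Å (bond order 0.31).

24%: so far, on the mean, the two forming bonds have come at the saddle point; over 233 steps of the class, computed alike, the median is 27%, and the middle eight tenths run from 23% to 30%: this step lies at the lower edge of that span. Up to a reaction energy of -44.0 kcal/mol, their median, these steps make up the more downhill half, with saddle points at a median of 25%; the other half at 28%: in this class the bonds have come less far at the saddle points of the more downhill steps; this step is of the more downhill half. Its class beside two others computed alike, in the order of their median reaction energies; each gives that median and the median of how far the bonds have come at the saddle points: this step's own class, 233 steps: -44.0 kcal/mol, 27%; 32 steps of the kind a cycloreversion of a primary ozonide to a carbonyl oxide and a carbonyl compound: -10.1 kcal/mol, 54%; 71 steps of the kind a 1,3-dipolar cycloaddition of nitrous oxide to an alkene: +0.9 kcal/mol, 42%. At the more reliable ωB97M-V/def2-TZVP the median reaction energy for the 1,3-dipolar cycloaddition of nitrous oxide to an alkene would be about -5 kcal/mol in place of +0.9 kcal/mol, so over half of the steps counted for it are downhill, not uphill.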